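Note to self, on what "the barrier" means for this step: `C[c:3]1nc[cH:9][n:1][n:8]1.COC(C)(C)[C:6]#[CH:2]>>COC(C)(C)[c:6]1[c:3](C)nc[cH:9][cH:2]1.[N:1]#[N:8]`. The ring of the triazine has six atoms as drawn. C3 carries the methyl group and sits between N8 and an unlabelled ring nitrogen. C9 carries a hydrogen and sits between N1 and an unlabelled ring carbon. N1 and N8 are bonded to each other. On the alkyne, C6 carries a tertiary carbon with a methoxy group and two methyl groups, and C2, at the other end of the triple bond, carries a hydrogen. C3-C6 and C9-C2 form; C3-N8 and N1-C9 break. N1 and N8 leave as dinitrogen, and the new ring holds the methyl group and the tertiary carbon on neighbouring atoms, C3 and C6.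

As drawn, from left to right, this step is a Diels-Alder reaction of a triazine or pyridazine with an alkyne in which dinitrogen leaves in the same kinetic step. From the saddle point the path followed at this level leads down to the aromatic ring and dinitrogen and passes the bicyclic adduct's geometry without stopping at a minimum.

There is one saddle point here, so what is open? How high is it, which number deserves the name, and how far does that number move with the kind of energy, the level and the medium?

Convention for these notes: what follows is electronic energy at ωB97M-V/def2-TZVP on geometries from B3LYP-D3(BJ)/def2-SVP in the gas phase, with each barrier counted from the separated molecules, wherever nothing else is named. Bare electronic energy starts the ladder: the step has a 25.8 kcal/mol barrier above the separated molecules, in electronic energy at ωB97M-V/def2-TZVP//B3LYP-D3(BJ)/def2-SVP in the gas phase. Next comes a 26.9 kcal/mol barrier above the separated molecules, in electronic energy with zero-point energy at ωB97M-V/def2-TZVP//B3LYP-D3(BJ)/def2-SVP in the gas phase, and the barrier, counted from the separated molecules, rises by 1.1 kcal/mol when electronic energy with zero-point energy takes the place of electronic energy at B3LYP-D3(BJ)/def2-SVP in the gas phase. Enthalpy is the next rung, with a 26.2 kcal/mol barrier above the separated molecules, in enthalpy at ωB97M-V/def2-TZVP//B3LYP-D3(BJ)/def2-SVP in the gas phase, and the barrier, counted from the separated molecules, moves by 0.4 kcal/mol when enthalpy takes the place of electronic energy at B3LYP-D3(BJ)/def2-SVP in the gas phase: the two values count as about the same. Then free energy: the step has a 40.9 kcal/mol barrier above the separated molecules, in free energy (harmonic, 1 atm) at ωB97M-V/def2-TZVP//B3LYP-D3(BJ)/def2-SVP in the gas phase, and the barrier, counted from the separated molecules, rises by 15.1 kcal/mol when free energy (harmonic, 1 atm) takes the place of electronic energy at B3LYP-D3(BJ)/def2-SVP in the gas phase.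

The treatment of low modes after Grimme gives each vibration an entropy between that of a harmonic oscillator and that of a free rotor, closer to the rotor the softer the vibration, while zero-point energy and enthalpy stay harmonic. With that treatment the step has a 41.1 kcal/mol barrier above the separated molecules, in free energy (low modes after Grimme, 1 atm) at ωB97M-V/def2-TZVP//B3LYP-D3(BJ)/def2-SVP in the gas phase. The standard state comes next, and the step has a 39.0 kcal/mol barrier above the separated molecules, in free energy (harmonic, 1 M) at ωB97M-V/def2-TZVP//B3LYP-D3(BJ)/def2-SVP in the gas phase, alongside a 39.3 kcal/mol barrier above the separated molecules, in free energy (low modes after Grimme, 1 M) at ωB97M-V/def2-TZVP//B3LYP-D3(BJ)/def2-SVP in the gas phase.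

Now the level of theory. The barrier in electronic energy above the separated molecules in the gas phase, always with the saddle point and the minima on both sides as optimised at B3LYP-D3(BJ)/def2-SVP, comes to 20.4 kcal/mol at B3LYP-D3(BJ)/def2-SVP, 25.9 kcal/mol at ωB97X-D/6-311+G(d,p), 23.6 kcal/mol at ωB97X-D/def2-SVP and 25.8 kcal/mol at ωB97M-V/def2-TZVP. Against the geometry's own level, from B3LYP-D3(BJ)/def2-SVP to ωB97X-D/6-311+G(d,p)//B3LYP-D3(BJ)/def2-SVP the barrier, counted from the separated molecules, rises by 5.5 kcal/mol; both barriers are in electronic energy in the gas phase. Next, from B3LYP-D3(BJ)/def2-SVP to ωB97X-D/def2-SVP//B3LYP-D3(BJ)/def2-SVP the barrier, counted from the separated molecules, rises by 3.2 kcal/mol; both barriers are in electronic energy in the gas phase.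

The medium comes last. The barrier, counted from the separated molecules, rises by 1.5 kcal/mol on the way from the gas phase into a conductor-like polarizable continuum model of acetonitrile, at B3LYP-D3(BJ)/def2-SVP, in electronic energy. Same solvent, second model: the barrier, counted from the separated molecules, rises by 2.2 kcal/mol on the way from the gas phase into the SMD (solvation model based on density) continuum model of acetonitrile, at B3LYP-D3(BJ)/def2-SVP, in electronic energy. Now the other solvent: the barrier, counted from the separated molecules, moves by 0.9 kcal/mol on the way from the gas phase into a conductor-like polarizable continuum model of toluene, at B3LYP-D3(BJ)/def2-SVP, in electronic energy: the two values count as about the same. Its second model: the barrier, counted from the separated molecules, rises by 2.3 kcal/mol on the way from the gas phase into the SMD (solvation model based on density) continuum model of toluene, at B3LYP-D3(BJ)/def2-SVP, in electronic energy.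

Where does the step lead? The step shows a reaction energy that comes to -88.4 kcal/mol between the minima at the two ends of the path, in electronic energy at B3LYP-D3(BJ)/def2-SVP in the gas phase. It also has a reaction energy that comes to -91.7 kcal/mol between the minima at the two ends of the path, in electronic energy at ωB97M-V/def2-TZVP//B3LYP-D3(BJ)/def2-SVP in the gas phase.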